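What can be read from the drawing alone, and what has to be asked of a calculation? The reactant `[H]/N=[C:4](/[C:3]#[CH:5])[NH:6]C` has a central carbon, C4, with three neighbours: an imine nitrogen that bears a hydrogen, the ethynyl group made of C3 and the terminal C5, and the amine nitrogen N6. N6 carries a methyl group and a hydrogen of its own. C5 carries only a hydrogen. In the product `C[NH:6][CH:5]=[C:3]=[C:4]=N` the methylamino group stands on C5, and the chain from C5 through C3 and C4 to the terminal nitrogen is drawn with three cumulated double bonds. So one bond forms and one bond breaks: N6-C5 forms, and N6-C4 breaks. In the drawing C5-C3 drops to a double bond. C4-C3 rises to a double bond. The reacting atoms N6, C4, C3 and C5 make up a ring of four atoms at the transition state.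

What would someone say who had only these drawings? The forecaster reasoned that a group migrating along a linear carbon chain cannot keep good overlap with both ends at once. It reasoned that the cumulated product should lie above the reactant in energy, and it expected a costly climb through a cramped cyclic arrangement. The forecaster pictured the lone pair of N6 swinging toward C5 as a nucleophile would toward an alkyne end, so N6-C5 should develop while N6-C4 stays largely intact. Cleavage was expected only afterwards, which would give the path two stages, formation and then rupture. The forecaster argued that a higher-lying product end should pull the transition state toward it, so the guess for its position was late.

None of this can be checked without conventions. For the energies, barriers are counted from the minimum at the reactant end of the path; unless something else is named they are given in electronic energy, in the gas phase, at B3LYP-D3(BJ)/def2-SVP. For the bonds, bond orders are Wiberg bond orders in the IAO basis and charges are IAO charges.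

Where do the atoms stand at the start of the stretch that matters? The thing to look at is the gap between N6 and the terminal carbon, beside the bond that ties N6 to the amidine carbon: 1% into the stretch of the path in which the bonds change, the electronic energy at B3LYP-D3(BJ)/def2-SVP in the gas phase stands at 8.1 kcal/mol above the minimum at the reactant end of the path; N6-C5 is 3.38 Å long (bond order 0.03), N6-C4 is 1.42 Å long (1.05).

The next place to inspect is the top of the profile, with the same two contacts in view. There, 54% into that stretch the energy stands at 62.8 kcal/mol; N6-C5 is 1.87 Å long (bond order 0.51), N6-C4 is 1.55 Å long (0.85).

How high is that top as a barrier? The path's own level yields a barrier in electronic energy above the minimum at the reactant end of the path at B3LYP-D3(BJ)/def2-SVP in the gas phase that comes to 62.8 kcal/mol. A second energy evaluation on the same geometries yields a barrier in electronic energy above the minimum at the reactant end of the path at ωB97M-V/def2-TZVP//B3LYP-D3(BJ)/def2-SVP in the gas phase that comes to 61.1 kcal/mol. On the height, then: the blind forecast of 55.0 kcal/mol for the barrier in electronic energy above the minimum at the reactant end of the path at B3LYP-D3(BJ)/def2-SVP in the gas phase came out 7.8 kcal/mol too low.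

Where on the way from reactant to product does this saddle point belong? As to its position, the blind forecast that the transition state would be late does not hold: judged by how far the bond changes have come, the transition state is early.

Does the nitrogen arrive at one carbon and only then let go of the other? The sceptic needs the midpoints of both changes. In the calculation N6-C5 reaches half of its change at 57% of the stretch of the path in which the bonds change, and N6-C4 reaches half of its change at 67% of that stretch. Regarding the sequence, the blind forecast that N6-C5 would change before N6-C4 along the path has the numbers leaning in its favour: they put N6-C5 ahead, though not by enough on every measure for a firm call.

One question is left, the number of stages. The forecast that the path would run in two stages does not hold: along the path the bonds change in one stage.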